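`CC(=O)/[CH:4]=[N+:7](/C)[O-:6].COB(OC)[C:2]#[CH:3]`

What is the barrier of this step, and how far does its value depend on the kind of energy and on the point from which it is counted?

An acetyl group sits on C4 of one molecule, a methyl group sits on N7 beside it, and O6 is bonded to N7. On the other molecule, a boron atom bearing two methoxy groups sits on C2, and C3 is the terminal alkyne carbon. The reaction is `CC(=O)/[CH:4]=[N+:7](/C)[O-:6].COB(OC)[C:2]#[CH:3]>>COB(OC)[C:2]1=[CH:3][O:6][N:7](C)[C@H:4]1C(C)=O`. Two bonds form, C4-C2 and O6-C3, and a five-membered ring closes. C4-N7 drops to a single bond and C2-C3 drops to a double bond.

The step drawn here, read from left to right, is a 1,3-dipolar cycloaddition of a nitrone to an alkyne.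

The forecaster reasoned that the acetyl group would withdraw electron density from the nitrone. It expected the boron group to withdraw as well through its empty orbital. The forecaster concluded that the frontier-orbital match should be only moderate with both partners acceptor-like, and that the barrier should sit a little above that of a plain nitrone with a plain alkyne. Boron should also stabilise charge developing at C2, and the s-trans arrangement should ease dipole repulsion. The forecaster reasoned that trading a carbon-carbon pi bond and the nitrone pi bond for two new sigma bonds would make the step strongly downhill, and it expected conjugation of the new double bond with boron to add a little.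

Now the energies: what follows is electronic energy at ωB97M-V/def2-TZVP on geometries from B3LYP-D3(BJ)/def2-SVP in the gas phase, with each barrier counted from the separated molecules, wherever nothing else is named.

The transition state stands at a barrier of 7.9 kcal/mol above the separated molecules, in electronic energy at ωB97M-V/def2-TZVP//B3LYP-D3(BJ)/def2-SVP in the gas phase. The blind forecast of 14.0 kcal/mol for the barrier in electronic energy above the separated molecules at ωB97M-V/def2-TZVP//B3LYP-D3(BJ)/def2-SVP in the gas phase came out 6.1 kcal/mol too high.

Next in line comes a barrier of 8.9 kcal/mol above the separated molecules, in electronic energy with zero-point energy at ωB97M-V/def2-TZVP//B3LYP-D3(BJ)/def2-SVP in the gas phase. The following kind of energy brings a barrier of 8.4 kcal/mol above the separated molecules, in enthalpy at ωB97M-V/def2-TZVP//B3LYP-D3(BJ)/def2-SVP in the gas phase. Free energy comes next, with a barrier of 22.5 kcal/mol above the separated molecules, in free energy (harmonic, 1 atm) at ωB97M-V/def2-TZVP//B3LYP-D3(BJ)/def2-SVP in the gas phase.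

The treatment of low modes after Grimme places the entropy of each vibration between that of a harmonic oscillator and that of a free rotor, closer to the rotor the softer the vibration, while zero-point energy and enthalpy stay harmonic.

This treatment yields a barrier of 23.1 kcal/mol above the separated molecules, in free energy (low modes after Grimme, 1 atm) at ωB97M-V/def2-TZVP//B3LYP-D3(BJ)/def2-SVP in the gas phase. The standard state is the remaining choice, and the harmonic treatment there gives a barrier of 20.6 kcal/mol above the separated molecules, in free energy (harmonic, 1 M) at ωB97M-V/def2-TZVP//B3LYP-D3(BJ)/def2-SVP in the gas phase. The low-mode treatment there gives a barrier of 21.2 kcal/mol above the separated molecules, in free energy (low modes after Grimme, 1 M) at ωB97M-V/def2-TZVP//B3LYP-D3(BJ)/def2-SVP in the gas phase.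

The count can also begin at the minimum where the two partners lie together at the reactant end of the path. From that point the calculation finds a barrier of 16.6 kcal/mol above the complex of the two partners, in electronic energy at ωB97M-V/def2-TZVP//B3LYP-D3(BJ)/def2-SVP in the gas phase. The same start in free energy gives a barrier of 18.7 kcal/mol above the complex of the two partners, in free energy (harmonic, 1 M) at ωB97M-V/def2-TZVP//B3LYP-D3(BJ)/def2-SVP in the gas phase. Counted from the complex of the two partners the barrier in electronic energy at B3LYP-D3(BJ)/def2-SVP in the gas phase is 11.7 kcal/mol higher than counted from the separated molecules. One caution: in a basis of this size each partner borrows the other's basis functions once the two are close, which lowers the complex and the transition state by a few kcal/mol against the separated molecules (basis-set superposition).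

The path ends with a -38.5 kcal/mol reaction energy between the minima at the two ends of the path, in electronic energy at ωB97M-V/def2-TZVP//B3LYP-D3(BJ)/def2-SVP in the gas phase. The same two minima show a -33.9 kcal/mol reaction energy between the minima at the two ends of the path, in electronic energy at B3LYP-D3(BJ)/def2-SVP in the gas phase. The separated molecules show a -47.2 kcal/mol reaction energy between the separate, relaxed molecules of the two sides, in electronic energy at ωB97M-V/def2-TZVP//B3LYP-D3(BJ)/def2-SVP in the gas phase. The blind forecast of -47.0 kcal/mol for the reaction energy in electronic energy between the separate, relaxed molecules of the two sides at ωB97M-V/def2-TZVP//B3LYP-D3(BJ)/def2-SVP in the gas phase came out 0.2 kcal/mol too high, which counts as a hit.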